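I start with the two molecules as drawn. One partner is `N=[C:8]=[CH2:3]`. Its C8 carries an unsubstituted nitrogen on one side and the methylene end C3 on the other, both through double bonds. The other partner is `C/N=[CH:5]\[CH3:6]`. Its C5 is doubly bonded to a nitrogen that bears a methyl group. C5 also holds H5 and is joined to C6, a methyl carbon that holds H6.

Now the products, `[H]/N=[CH:8]\[CH3:3]` and `CN=[C:5]=[CH2:6]`. I compare atom by atom. H6 has left C6 and sits on C3. H5 has left C5 and sits on C8. That gives me the list. C3-H6 forms. C8-H5 forms. C6-H6 breaks. C5-H5 breaks. C6-C5 rises to a double bond. C3-C8 drops to a single bond. Two hydrogens go across, side by side, from one carbon pair to the other carbon pair. The reacting atoms C3, C8, H5, C5, C6 and H6 close a ring of six atoms at the transition state.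

What is open? Where do the two hydrogens stand on the way across? Do the two new bonds change together or one after the other? Where on the path does the transition state lie? How high is the barrier?

I fix the conventions. For the energies, the level is B3LYP-D3(BJ)/def2-SVP in the gas phase and the energies are given in electronic energy, unless something else is named; a barrier is counted from the complex of the two partners. For the bonds, bond orders are Wiberg bond orders in the IAO basis.

I walk from the reactant end. I look at the hydrogens: how long is each old bond to carbon, and how long is each new contact? 25% into the stretch of the path in which the bonds change, the electronic energy at B3LYP-D3(BJ)/def2-SVP in the gas phase stands at 40.4 kcal/mol above the complex of the two partners; C3-H6 is 1.77 Å long (bond order 0.10), C8-H5 is 1.65 Å long (0.12), C6-H6 is 1.11 Å long (0.85), C5-H5 is 1.11 Å long (0.81).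

Next I want the top of the path. In the calculation, the transition state lies at 51% of the stretch of the path in which the bonds change. Taking all the changes at once, judged by how far the bond changes have come, the transition state is central.

Now the pair of new bonds. At the saddle point, at the transition state, C3-H6 and C8-H5 are about equally far along. Over the whole stretch, along the path C3-H6 and C8-H5 change together.

I move on to the product end. The same four distances again, now with H6 and H5 read against their new carbons C3 and C8. 97% into the stretch of the path in which the bonds change, the electronic energy at B3LYP-D3(BJ)/def2-SVP in the gas phase stands at 29.5 kcal/mol above the complex of the two partners; C3-H6 is 1.10 Å long (bond order 0.91), C8-H5 is 1.09 Å long (0.86), C6-H6 is 1.92 Å long (0.05), C5-H5 is 1.75 Å long (0.07).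

The height remains. The path's own top gives a barrier in electronic energy above the complex of the two partners at B3LYP-D3(BJ)/def2-SVP in the gas phase that comes to 60.7 kcal/mol. The single point on the same geometry gives a barrier in electronic energy above the complex of the two partners at ωB97M-V/def2-TZVP//B3LYP-D3(BJ)/def2-SVP in the gas phase that comes to 69.8 kcal/mol.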